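Let us start from the drawing, with the whole reaction in front of you: `C[C@H:6]1[CH:7]=[C:3](c2cccc(Cl)c2)[CH2:1][S:5]1(=O)=O>>C/[CH:6]=[CH:7]/[C:3](c1cccc(Cl)c1)=[CH2:1].O=[S:5]=O`. What sits on the reacting atoms? S5 carries two oxygens and is bonded to two carbons, C6 and C1. C6 carries a methyl group and one hydrogen. C1 is a plain methylene. Next to C1 stands C3, which carries the chlorophenyl ring, and C3 is joined by a double bond to C7, which carries one hydrogen and links back to C6. Count around S5, C6, C7, C3 and C1 and you have a five-membered ring.

What changes on the way to the right-hand side? Two bonds break, C6-S5 and C1-S5. C6-C7 rises to a double bond, C3-C1 rises to a double bond, and C7-C3 drops to a single bond. The sulfur leaves with both its oxygens as a small molecule of its own, and the methyl group and the aryl ring stay on the carbon chain.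

As drawn, from left to right, this step is a cheletropic loss of sulfur dioxide from a 3-sulfolene to a diene.

So what are you to ask of this step? How high is its barrier, and what is its reaction energy? And how far do those numbers differ from one level of theory to another?

One set of structures serves for all of this. The saddle point and the minima on both sides were optimised at B3LYP-D3(BJ)/def2-SVP, and each further level you meet here is a single point on those geometries. Unless something else is named, an energy here is an electronic energy at B3LYP-D3(BJ)/def2-SVP in the gas phase, and a barrier is counted from the reactant at its lowest located minimum. At the geometry's own level, the step has a barrier in electronic energy above the reactant at its lowest located minimum at B3LYP-D3(BJ)/def2-SVP in the gas phase that comes to 19.7 kcal/mol. And the balance between the two sides? The computed value is a reaction energy of 9.9 kcal/mol in electronic energy between the separate, relaxed molecules of the two sides at B3LYP-D3(BJ)/def2-SVP in the gas phase.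

Now keep the basis set and change the method: what comes of B3LYP/def2-SVP? The calculation arrives at a barrier in electronic energy above the reactant at its lowest located minimum at B3LYP/def2-SVP//B3LYP-D3(BJ)/def2-SVP in the gas phase that comes to 19.2 kcal/mol. For the two sides, you get a reaction energy of 2.5 kcal/mol in electronic energy between the separate, relaxed molecules of the two sides at B3LYP/def2-SVP//B3LYP-D3(BJ)/def2-SVP in the gas phase. Set against B3LYP-D3(BJ)/def2-SVP, B3LYP/def2-SVP//B3LYP-D3(BJ)/def2-SVP moves the barrier, counted from the reactant at its lowest located minimum, by 0.5 kcal/mol, which counts as about the same, both in electronic energy in the gas phase.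

Next, change the basis set: what about B3LYP-D3(BJ)/6-31G(d)? This step now has a barrier in electronic energy above the reactant at its lowest located minimum at B3LYP-D3(BJ)/6-31G(d)//B3LYP-D3(BJ)/def2-SVP in the gas phase that comes to 21.6 kcal/mol. The two sides stand at a reaction energy of 12.9 kcal/mol in electronic energy between the separate, relaxed molecules of the two sides at B3LYP-D3(BJ)/6-31G(d)//B3LYP-D3(BJ)/def2-SVP in the gas phase. Set against B3LYP-D3(BJ)/def2-SVP, B3LYP-D3(BJ)/6-31G(d)//B3LYP-D3(BJ)/def2-SVP raises the barrier, counted from the reactant at its lowest located minimum, by 1.9 kcal/mol, both in electronic energy in the gas phase.

The remaining level differs in both method and basis set, so take it on its own. What does it give? Here the step has a barrier in electronic energy above the reactant at its lowest located minimum at M06-2X/6-311+G(d,p)//B3LYP-D3(BJ)/def2-SVP in the gas phase that comes to 27.3 kcal/mol. For the two sides, the calculation has a reaction energy of 14.6 kcal/mol in electronic energy between the separate, relaxed molecules of the two sides at M06-2X/6-311+G(d,p)//B3LYP-D3(BJ)/def2-SVP in the gas phase. Set against B3LYP-D3(BJ)/def2-SVP, M06-2X/6-311+G(d,p)//B3LYP-D3(BJ)/def2-SVP raises the barrier, counted from the reactant at its lowest located minimum, by 7.6 kcal/mol, both in electronic energy in the gas phase.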